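The bonds at issue can be read from the reaction as drawn, `C/[N+:9]([CH2-:8])=[CH:3]/C#N.O=[N+]([O-])[CH:7]=[CH2:4]>>C[N:9]1[CH2:8][C@@H:7]([N+](=O)[O-])[CH2:4][C@@H:3]1C#N`. Two bonds form, C3-C4 and C8-C7, and no bond breaks: every atom of both partners reappears in the product. C4-C7, a double bond in the alkene, drops to a single bond. C8-N9 is drawn as a single bond on both sides of the arrow.

The left partner, `[CH2-:8]/[N+:9](C)=[CH:3]\C#N`, has its three reacting atoms in a row: C8, N9 and C3. C8 is a methylene end with two hydrogens and a formal negative charge. N9 carries the formal positive charge and a methyl group, and a double bond joins it to C3. C3 holds one hydrogen and a cyano group. The right partner, `[CH2:4]=[CH:7][N+](=O)[O-]`, is an alkene of two carbons. C7 holds one hydrogen and a nitro group, whose nitrogen is formally positive and one of whose oxygens is formally negative. C4 is a methylene end with two hydrogens. The pairing as drawn is definite: C3, with the cyano group, meets C4, and C8 meets C7, with the nitro group. As drawn, from left to right, this step is a 1,3-dipolar cycloaddition of an azomethine ylide to an alkene.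

The product is `C[N:9]1[CH2:8][C@@H:7]([N+](=O)[O-])[CH2:4][C@@H:3]1C#N`, a saturated ring of five atoms, four of them carbon and one nitrogen. Going round it from the nitrogen, the atoms are N9, C8, C7, C4 and C3, with C3 bonded back to N9. N9 keeps its methyl group and is now a neutral amine nitrogen with three single bonds. C8 is a methylene group between N9 and C7, and its formal charge is gone. C7 keeps the nitro group and its hydrogen, and C3 keeps the cyano group and its hydrogen. These two groups stand on ring carbons with C4, a methylene group, between them. C3 and C7 are the two stereocentres of the product, each drawn with a defined configuration.

The computed path of this step runs through a saddle point of endo shape and was followed from there down to both ends. How far have C3-C4 and C8-C7 come at that saddle point?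

Counted from the complex of the two partners, the energies are electronic, at B3LYP-D3(BJ)/def2-SVP in the gas phase; how far a bond has come is measured by the share made of its change in Wiberg bond order from end to end of the path. The barrier comes to 1.8 kcal/mol, the reaction energy to -44.4 kcal/mol. The saddle point in numbers: C3-C4 2.32 Å (bond order 0.31) and C8-C7 2.51 Å (bond order 0.20). The 258 steps of its class, computed alike, have a median of 27% for how far the two forming bonds have come at the saddle point, and eight of ten lie between 20% and 30%; here it is 21% on the mean: this step lies at the lower edge of that span, within a point of its end. Halved at the median of their reaction energies, -43.0 kcal/mol, these steps show a median of 26% at the saddle points of the more downhill half and of 27% in the other half: within a point of each other: in this class the two halves do not part; this step is of the more downhill half. Three classes, computed alike and ordered by their median reaction energies, each with that median and, behind it, the median of how far the bonds have come at its saddle points: this step's own class, 258 steps: -43.0 kcal/mol, 27%; 68 steps of the kind a [2+2] cycloaddition of two ketenes to a cyclobutane-1,3-dione: -27.8 kcal/mol, 39%; 32 steps of the kind a [2+2] cycloreversion of a cyclobutanone to a ketene and an alkene: +22.7 kcal/mol, 52%. A next step of this step's class has 7 points to allow for around the class's median: eight of ten or more of its steps keep within that. For steps of this kind the more reliable ωB97M-V/def2-TZVP puts the reaction energy about 9 kcal/mol lower than B3LYP-D3(BJ)/def2-SVP does, which would make it about -53 kcal/mol for this step. At ωB97M-V/def2-TZVP the median reaction energy for this step's class would be about -52 kcal/mol in place of -43.0 kcal/mol.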